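Which bonds have to be made and broken between the labelled atoms of `F[C:1](=[CH2:7])[CH:9]=[O:6].C1C[CH:2]=[CH:4]1>>F[C:1]1=[CH:9][O:6][C@@H:2]2CC[C@@H:4]2[CH2:7]1`, and what barrier belongs to this step?

The step drawn here, read from left to right, is a hetero-Diels-Alder reaction of a heterodiene with an alkene.

Two new bonds have to be made: C7-C4 and O6-C2. Neither molecule loses an atom, and every atom of both partners stands in the product. C7-C1 drops to a single bond, C9-O6 drops to a single bond, and C4-C2 drops to a single bond. C1-C9 rises to a double bond.

The heterodiene is `[CH2:7]=[C:1](F)[CH:9]=[O:6]`, an aldehyde whose four-atom chain runs O6, C9, C1, C7. O6 is the carbonyl oxygen, C9 is the aldehyde carbon with its one hydrogen, C1 carries the fluorine, and C7 is a methylene end. The alkene is `[CH:2]1=[CH:4]CC1`, cyclobutene, a four-membered carbon ring with its one double bond between C2 and C4. Each of these two atoms bears one hydrogen, and the other two ring carbons are methylene groups. The fluorine on C1 is the one substituent at a reacting atom that is neither hydrogen nor part of the ring or chain. The ends of the chain meet the alkene carbons, O6 at C2 and C7 at C4. At the saddle point the reacting atoms form a ring of six atoms, endo.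

The product `F[C:1]1=[CH:9][O:6][C@@H:2]2CC[C@@H:4]2[CH2:7]1` has a new six-membered ring of O6, C9, C1, C7, C4 and C2, fused to the four-membered ring at C2 and C4. O6 now bears C2 as well as C9, C7 is a methylene group between C1 and C4, and C1 keeps its fluorine.

On geometries from B3LYP-D3(BJ)/def2-SVP throughout: electronic energies in the gas phase, with barriers from the separated molecules.

At B3LYP-D3(BJ)/def2-SVP this step's barrier is 14.5 kcal/mol, at B3LYP-D3(BJ)/def2-TZVP 18.1 kcal/mol: a move by +3.6 kcal/mol.

That move has a median of +3.8 kcal/mol in its class (153 steps computed alike) and runs from +3.0 kcal/mol to +4.5 kcal/mol in eight of ten: this step lies inside that span.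

A next step of this class computed alike: its barrier at B3LYP-D3(BJ)/def2-SVP plus the class's median, give or take 0.8 kcal/mol, is what to expect at B3LYP-D3(BJ)/def2-TZVP: it held in eight of ten or more of these steps.

On this step itself 14.5 kcal/mol with the median added gives 18.3 kcal/mol, 0.2 kcal/mol from the 18.1 kcal/mol at B3LYP-D3(BJ)/def2-TZVP: within that allowance.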